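In `O=C(C(F)(F)F)[C:7]1=[CH:5][C@H:9]2O[C@@H:8]1[CH:1]=[CH:3]2>>O=C(C(F)(F)F)[c:7]1[cH:5][cH:9]o[cH:8]1.[CH:3]#[CH:1]`, a trifluoroacetyl group sits on the alkene carbon C7, which carries no hydrogen, while its alkene partner C5 carries one hydrogen. As drawn, from left to right, this step is a retro-Diels-Alder loss of an alkyne from a 7-oxanorbornadiene to a furan. The reactant is bicyclic: a six-membered carbon ring made up of C7, C5, C9, C3, C1 and C8 is spanned by one oxygen atom that bridges C8 and C9. Each of these two bridgeheads carries one hydrogen. C8 is bonded to C7, the carbon with the trifluoroacetyl group, and C9 is bonded to C5, the carbon with a hydrogen. The other two ring carbons, C1 and C3, form an unsubstituted double bond, with one hydrogen on each; C1 is attached to C8, and C3 is attached to C9. Two bonds break, C9-C3 and C8-C1, and they are the two links between this unsubstituted pair and the bridgeheads. Both carbon-oxygen bonds of the bridge persist. C1-C3 rises to a triple bond, and this pair leaves as acetylene, `C#C`. In the remaining ring, C9-C5 and C7-C8 each rise to a double bond, and C5-C7 drops to a single bond. The five-membered ring of oxygen, C8, C7, C5 and C9 is already present in the reactant; in `O=C([c:7]1[cH:5][cH:9]o[cH:8]1)C(F)(F)F` it is a furan, with the trifluoroacetyl group on C7 and one hydrogen on each of the other three ring carbons. The geometries come from B3LYP-D3(BJ)/def2-SVP; the barriers, electronic energies in the gas phase, count from the reactant at its lowest located minimum. 36.2 kcal/mol at B3LYP/def2-SVP, 36.0 kcal/mol at B3LYP-D3(BJ)/def2-SVP: this step's barrier moves by -0.2 kcal/mol between the two. The 153 steps of its class computed alike show -0.1 kcal/mol in the median for that change, eight of ten between -0.5 kcal/mol and +0.7 kcal/mol: this step lies inside that span. Between B3LYP/def2-SVP and B3LYP-D3(BJ)/def2-SVP the class's median move is small, -0.1 kcal/mol: on a next step of this class computed alike it is the allowance that counts: 0.8 kcal/mol around the barrier at B3LYP/def2-SVP with the median added, as in eight of ten or more of these steps. Tried on this step: 36.1 kcal/mol expected, 36.0 kcal/mol found at B3LYP-D3(BJ)/def2-SVP: off by 0.1 kcal/mol, inside the allowance.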